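The bonds that have to be made and broken in `C[N:1]1[CH2:2][C@@H:4](C(F)(F)F)[C:5]1=O>>C[N:1]=[C:5]=O.FC(F)(F)[CH:4]=[CH2:2]` can be named from the atom labels alone. C4-C5 breaks and C2-N1 breaks. Nothing new joins atoms that were apart in the reactant: C4-C2 rises to a double bond, and N1-C5 rises to a double bond.

The reactant `C[N:1]1[CH2:2][C@@H:4](C(F)(F)F)[C:5]1=O` is a four-membered lactam, its ring running N1, C2, C4, C5 and back to N1. N1 is the amide nitrogen and carries a methyl group; C5 is the carbonyl carbon; C2 is a methylene carbon; C4 bears one hydrogen and the trifluoromethyl group and is the one stereocentre of the molecule. The two bonds that break share no atom, so cutting them divides the ring into two fragments of two ring atoms each, N1 with C5 and C2 with C4.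

One fragment is methyl isocyanate, `C[N:1]=[C:5]=O`. N1 and C5 keep their bond to each other, N1 keeps its methyl group and C5 keeps its oxygen, so that C5 stands between two double bonds, one to N1 and one to oxygen. The other fragment is trifluoropropene, `[CH2:2]=[CH:4]C(F)(F)F`, an alkene with C2 as its methylene end and C4 as the carbon that bears the trifluoromethyl group. N1 and C5 go from three neighbours to two, C2 and C4 from four to three. No hydrogen moves, no formal charge appears in any drawn structure, and the stereocentre at C4 is absent from the products. One neutral molecule gives two.

How high is the barrier to this cleavage? No structure was relaxed in a solvent: each number there rests on single points at the gas-phase geometries and is set against the gas phase; energies are electronic, at B3LYP-D3(BJ)/def2-SVP, the barrier counted from the minimum at the reactant end of the path; 0.5 kcal/mol or less counts as about the same. The calculation gives this cleavage a barrier of 58.9 kcal/mol in the gas phase. The conductor-like model raises the barrier by 1.9 kcal/mol in acetonitrile and raises it by 1.0 kcal/mol in toluene. SMD raises the barrier by 2.3 kcal/mol in acetonitrile and raises it by 1.6 kcal/mol in toluene. The two continuum models part most for toluene: SMD gives a barrier 0.6 kcal/mol higher than the conductor-like model. Charges are IAO charges. The labelled atoms are N1, C2, C4 and C5, the four atoms of the lactam ring as drawn, and at them C4-C5 breaks, C2-N1 breaks, C4-C2 rises to a double bond and N1-C5 rises to a double bond. Signs aside, the labelled atoms bear 0.32 e more charge at the transition state than at the reactant end of the path. In every 100 steps computed alike whose labelled atoms bear over 0.10 e more charge, signs aside, at the transition state, acetonitrile in the conductor-like model lowers the barrier in 71, raises it in 9 and leaves it about the same in 20: this step belongs to the 9 with the higher barrier; in SMD acetonitrile raises this step's barrier.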